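Notes to self on `CC([CH:2]=[CH2:7])[CH2:5][C:1](=O)[NH2:8]>>CC([CH:2]([CH3:7])[NH2:8])[CH:5]=[C:1]=O`. Start with what the drawing shows. The reactant `[CH2:7]=[CH:2]C(C)[CH2:5][C:1]([NH2:8])=O` is a primary amide. Its carbonyl carbon C1 carries the amino nitrogen N8 and the methylene carbon C5, and H5 is one of the hydrogens on C5. Next along the chain comes a carbon with a methyl group, and that carbon also bears the vinyl group, internal carbon C2 and terminal carbon C7. The amide, by way of C5, and the alkene therefore hang on the same methyl-bearing carbon.

The product `[CH3:7][CH:2]([NH2:8])C(C)[CH:5]=[C:1]=O` is a ketene with an amine in the chain. Two bonds form and two bonds break. C7-H5 forms and N8-C2 forms. C5-H5 breaks and C1-N8 breaks. C5-C1 rises to a double bond, C2-C7 drops to a single bond. The reacting atoms H5, C5, C1, N8, C2 and C7 make up a ring of six atoms at the transition state.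

What would one expect from the structures alone? The forecaster reasoned that the amide carbon-nitrogen bond should be costly to break with nothing pushing from outside. It thought that the ketene product should lie above the reactant in energy, and that the barrier should therefore exceed that of an ordinary ene reaction. For the sequence, the forecaster expected the hydrogen to move first. It reasoned that loosening C5-H5 would put negative charge on the C5-C1 unit, that this would weaken C1-N8, and that the nitrogen would then be free to bond to C2. The forecaster concluded that C5-H5 would change before N8-C2. It expected a late transition state because the step should cost energy overall. It pictured two stages along one path, with the hydrogen shift expected to come before the nitrogen migration.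

Now the path itself. Two conventions to fix: unless something else is named, an energy here is an electronic energy at B3LYP-D3(BJ)/def2-SVP in the gas phase, and a barrier is counted from the minimum at the reactant end of the path; and the bond orders are of Wiberg's kind, in the IAO basis.

At the start of the stretch, the thing to look at is how close N8 stands to C2 and H5 to C7, with the amide bond still there: 1% into the stretch of the path in which the bonds change, the electronic energy at B3LYP-D3(BJ)/def2-SVP in the gas phase stands at 25.0 kcal/mol above the minimum at the reactant end of the path; C7-H5 is 2.65 Å long (bond order 0.00), N8-C2 is 2.38 Å long (0.05), C5-H5 is 1.10 Å long (0.93), C1-N8 is 1.44 Å long (1.05).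

Where is the top? The transition state lies at 50% of the stretch of the path in which the bonds change. On its position, the blind forecast that the transition state would be late does not hold: judged by how far the bond changes have come, the transition state is central. The height of the climb comes out as a barrier of 84.4 kcal/mol in electronic energy above the minimum at the reactant end of the path at B3LYP-D3(BJ)/def2-SVP in the gas phase. A single-point check on the same geometry has a barrier of 84.2 kcal/mol in electronic energy above the minimum at the reactant end of the path at ωB97M-V/def2-TZVP//B3LYP-D3(BJ)/def2-SVP in the gas phase. The blind forecast of 55.0 kcal/mol for the barrier in electronic energy above the minimum at the reactant end of the path at B3LYP-D3(BJ)/def2-SVP in the gas phase lies 29.4 kcal/mol under the calculated value.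

Which bond goes when? For the nitrogen, N8-C2 is half changed at 34% of the stretch of the path in which the bonds change. For the hydrogen leaving its carbon, C5-H5 is half changed at 56% of that stretch. Concerning the sequence, the blind forecast that C5-H5 would change before N8-C2 along the path does not hold: along the path N8-C2 changes before C5-H5. The two bonds to H5 are worth a look as a pair: along the path C5-H5 and C7-H5 change together. For the amide bond, along the path C1-N8 lags behind N8-C2.

As to how many stages the path has, the blind forecast that the path would run in two stages does not hold: the path has a single stage.

Past the top, check where H5 has ended up and what remains of the link between C1 and N8: 76% into the stretch of the path in which the bonds change, the electronic energy at B3LYP-D3(BJ)/def2-SVP in the gas phase stands at 31.1 kcal/mol above the minimum at the reactant end of the path; C7-H5 is 1.10 Å long (bond order 0.95), N8-C2 is 1.48 Å long (0.96), C5-H5 is 2.35 Å long (0.01), C1-N8 is 1.77 Å long (0.53).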